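The reactant `C[CH:2](C)[CH2:1][C:8](=O)CN` is a ketone whose carbonyl carbon C8 carries an aminomethyl group on one side and the methylene C1 on the other. C1 is joined in turn to C2, a carbon that bears two methyl groups and the hydrogen H2. The products are the alkene `C[C:2](C)=[CH2:1]` and the aldehyde `NC[CH:8]=O`. Reading one side against the other gives the bonds that must change. C2-H2 breaks and C8-H2 forms, so the hydrogen passes from the carbon with the two methyl groups to the carbonyl carbon. C1-C8 breaks, which separates the two fragments. C2-C1 rises to a double bond. The reacting atoms C1, C2, H2 and C8 form a ring of four atoms at the transition state.

Three questions are open for such a fragmentation. How high is the barrier? Where on the path does the transition state lie? And does the transfer of the hydrogen go along with the cleavage of the carbon skeleton, or do the two events come one after the other?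

Two conventions are needed for what comes next. Throughout, by bond order is meant the Wiberg bond order in the IAO basis. As for the energies, energies are given in electronic energy at B3LYP-D3(BJ)/def2-SVP in the gas phase, unless something else is named, and a barrier is counted from the minimum at the reactant end of the path.

The path is followed here from the reactant end, and the thing to look at near the start of the stretch is where H2 stands between its two carbon partners and how the link between C1 and C8 is doing. In the calculation, 4% into the stretch of the path in which the bonds change, the electronic energy at B3LYP-D3(BJ)/def2-SVP in the gas phase stands at 30.9 kcal/mol above the minimum at the reactant end of the path; C8-H2 is 1.81 Å long (bond order 0.06), C2-H2 is 1.12 Å long (0.85), C1-C8 is 1.53 Å long (0.95).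

The next matter is the top of the profile. On its position, the transition state comes at 40% of the stretch of the path in which the bonds change. The computed profile has a 69.9 kcal/mol barrier in electronic energy above the minimum at the reactant end of the path at B3LYP-D3(BJ)/def2-SVP in the gas phase. A single-point energy on the same geometries yields a 72.2 kcal/mol barrier in electronic energy above the minimum at the reactant end of the path at ωB97M-V/def2-TZVP//B3LYP-D3(BJ)/def2-SVP in the gas phase.

Beyond the top, the interest lies in the same three bonds on the product side: the distances of H2 to C8 and to C2, and the state of the carbon-carbon link that has to be given up. According to the computed path, 75% into the stretch of the path in which the bonds change, the electronic energy at B3LYP-D3(BJ)/def2-SVP in the gas phase stands at 53.9 kcal/mol above the minimum at the reactant end of the path; C8-H2 is 1.13 Å long (bond order 0.87), C2-H2 is 2.14 Å long (0.01), C1-C8 is 1.98 Å long (0.32).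

What remains is the question of sequence between the hydrogen transfer and the cleavage of the skeleton. On the side of the bond that the hydrogen leaves, along the path C2-H2 changes before C1-C8. On the side of the bond that it makes, along the path C1-C8 lags behind C8-H2.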